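Student: If I quote a barrier for this cycloaddition, how far does the number depend on the level I name?

Tutor: Let us begin with the bonds. In `COC(=O)[CH:3]=[N+:1]=[N-:8].C[C:6]1=[CH:9]C1>>COC(=O)[C@@H:3]1[N:1]=[N:8][C@@:6]2(C)C[C@@H:9]12` two bonds are new: C3-C9 forms, and N8-C6 forms. C3 is the carbon of `COC(=O)[CH:3]=[N+:1]=[N-:8]` that carries the ester group, and N8 is the terminal nitrogen of the same molecule. C9 and C6 are the two doubly bonded ring carbons of `C[C:6]1=[CH:9]C1`, and C6 holds the methyl group. Inside the partners, C3-N1 drops to a single bond and C9-C6 drops to a single bond. In the product `COC(=O)[C@@H:3]1[N:1]=[N:8][C@@:6]2(C)C[C@@H:9]12` the three-membered carbon ring is still there, now sharing one edge with a new ring that contains both nitrogens. At the saddle point the reacting atoms C3, N1, N8, C6 and C9 form a ring of five atoms, with the ester carbonyl group in the s-trans arrangement relative to the C3-N1 bond.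

What does it cost to reach that point, and what comes back on the product side? Before any number, the convention: the level is B3LYP-D3(BJ)/def2-SVP in the gas phase and the energies are given in electronic energy, unless something else is named; a barrier is counted from the separated molecules. The saddle point and the minima on both sides were optimised there; each further level is a single point on those geometries. The climb comes out as a barrier in electronic energy above the separated molecules at B3LYP-D3(BJ)/def2-SVP in the gas phase that comes to 10.2 kcal/mol. The other side of the step shows a reaction energy in electronic energy between the separate, relaxed molecules of the two sides at B3LYP-D3(BJ)/def2-SVP in the gas phase that comes to -51.0 kcal/mol.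

Now the other levels, one name at a time, beginning with those that keep the basis set of the geometry. For the next hybrid we have a barrier in electronic energy above the separated molecules at PBE0-D3(BJ)/def2-SVP//B3LYP-D3(BJ)/def2-SVP in the gas phase that comes to 9.7 kcal/mol, and going from B3LYP-D3(BJ)/def2-SVP to PBE0-D3(BJ)/def2-SVP//B3LYP-D3(BJ)/def2-SVP, in electronic energy in the gas phase, moves the barrier, counted from the separated molecules, by 0.5 kcal/mol, which counts as about the same. Its companion number is a reaction energy in electronic energy between the separate, relaxed molecules of the two sides at PBE0-D3(BJ)/def2-SVP//B3LYP-D3(BJ)/def2-SVP in the gas phase that comes to -59.2 kcal/mol. Next, going from B3LYP-D3(BJ)/def2-SVP to ωB97X-D/def2-SVP//B3LYP-D3(BJ)/def2-SVP, in electronic energy in the gas phase, raises the barrier, counted from the separated molecules, by 3.2 kcal/mol.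

Which numbers appear with the triple-zeta basis set? One answer is a barrier in electronic energy above the separated molecules at ωB97M-V/def2-TZVP//B3LYP-D3(BJ)/def2-SVP in the gas phase that comes to 14.0 kcal/mol, and going from B3LYP-D3(BJ)/def2-SVP to ωB97M-V/def2-TZVP//B3LYP-D3(BJ)/def2-SVP, in electronic energy in the gas phase, raises the barrier, counted from the separated molecules, by 3.9 kcal/mol. The remaining level yields a barrier in electronic energy above the separated molecules at M06-2X/def2-TZVP//B3LYP-D3(BJ)/def2-SVP in the gas phase that comes to 15.7 kcal/mol. Against the starting value, going from B3LYP-D3(BJ)/def2-SVP to M06-2X/def2-TZVP//B3LYP-D3(BJ)/def2-SVP, in electronic energy in the gas phase, raises the barrier, counted from the separated molecules, by 5.6 kcal/mol.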